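The two reactants, `O[CH2:8][O:5][CH2:3][OH:2]` and `C[O:2][CH2:3][O:5][CH2:8]O`, share one chain of alternating carbon and oxygen atoms. C3 is a methylene group bonded to O2 and O5. C8 is a methylene group bonded to O5 and to a hydroxyl group that takes no part in the bond changes. Between reactant and products the bond C8-O2 forms, C8-O5 breaks and C3-O2 breaks, while C3-O5 rises to a double bond. The products are `[CH2:3]=[O:5]` in both cases, beside `O[CH2:8][OH:2]` or `C[O:2][CH2:8]O`. At the saddle point the reacting atoms C3, O2, C8 and O5 form a ring of four atoms. The one change sits on O2, an atom that gives up one bond and receives another: it bears hydrogen in one member and methyl in the other.

From the structures alone, the forecaster reasoned that methyl would push electron density toward O2. It reasoned that such an oxygen should attack C8 more readily and should spread the positive charge that the forecaster pictured on C8. The forecaster thought that the same donation would make O2 a poorer leaving group from C3, but it judged that the effect at C8 should outweigh this. The forecaster argued that the two hydroxyl groups of the hydrogen member could hold an internal contact that would stabilise that reactant, and that this contact would be partly given up in the four-membered arrangement. The methyl member was therefore expected to have the lower barrier, by a small margin.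

For the energies, what follows is electronic energy at B3LYP-D3/TZVP in the gas phase wherever nothing else is named, with each barrier counted from the reactant as the data set optimised it on its own. The energies are the RGD1 data set's own, at B3LYP-D3/TZVP; the set assigned each saddle point to its reaction with a trained classifier and reports no path followed from any of them at a DFT level; bond orders and charges are ours, at B3LYP-D3(BJ)/def2-SVP on the data set's geometries. On the ranking of the two members, the blind forecast that the methyl member would have the lower barrier does not hold: the barrier in electronic energy at B3LYP-D3/TZVP in the gas phase (above the reactant as the data set optimised it on its own) for the hydrogen member, 63.8 kcal/mol, is lower than that for the methyl member, 66.2 kcal/mol. The blind forecast of 2.5 kcal/mol for the gap by which the methyl member would lie below the other, both barriers taken in electronic energy at B3LYP-D3/TZVP in the gas phase (above the reactant as the data set optimised it on its own), came out 4.9 kcal/mol too large. Stated from one member to the other, the barrier in electronic energy at B3LYP-D3/TZVP in the gas phase (above the reactant as the data set optimised it on its own) of the methyl member lies 2.4 kcal/mol above that of the hydrogen member.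

The group stands on O2. The bonds to ask about next are those of O2, then C8-O5. The optimised saddle point has 2.16 Å for C8-O2 and 2.39 Å for C8-O5 and 1.55 Å for C3-O2 at the transition state of the hydrogen member. Its counterpart has 2.17 Å for C8-O2 and 2.36 Å for C8-O5 and 1.55 Å for C3-O2 at the transition state of the methyl member. For the comparison of how far each bond has changed, the bond orders are of Wiberg's kind, in the IAO basis, at B3LYP-D3(BJ)/def2-SVP on the data set's geometries. Within the ring, at the transition state of the hydrogen member, C8-O5 is further along than C8-O2, and at the transition state of the hydrogen member, C3-O2 is less advanced than C8-O5. For the two bonds of O2, C8-O2 and C3-O2 are about equally far along at the transition state of the hydrogen member. With methyl on O2, C8-O5 is further along than C8-O2 at the transition state of the methyl member, and at the transition state of the methyl member, C8-O5 is further along than C3-O2. Side by side, the two members are about the same in the C8-O2 distance, the C3-O2 distance, the share of its change in bond order that C8-O2 has made, the share of its change in bond order that C8-O5 has made and the share of its change in bond order that C3-O2 has made, all at the transition state. As to its position, the transition state is central in both members. For the product side, the reaction energy in electronic energy at B3LYP-D3/TZVP in the gas phase (between the molecules of the two sides, each as the data set optimised it on its own) for the hydrogen member, 9.0 kcal/mol, is lower than that for the methyl member, 14.8 kcal/mol.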